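Question: along what path does the step `C[C@@H:9]1[CH:2]=[C:1](C(F)(F)F)[CH2:4][C:7](=O)[O:6]1>>C/[CH:9]=[CH:2]/[C:1](C(F)(F)F)=[CH2:4].O=[C:7]=[O:6]` run, how high is its barrier, and where does its transition state lie?

In the reactant `C[C@@H:9]1[CH:2]=[C:1](C(F)(F)F)[CH2:4][C:7](=O)[O:6]1`, C9 carries a methyl group and is bonded to the ring oxygen O6 and to C2. C2 is joined by a double bond to C1, and C1 carries the trifluoromethyl group. The methylene carbon C4 stands between C1 and the carbonyl carbon C7, and C7 is bonded to O6. The reactant is a six-membered ring. On the other side of the arrow stand the diene `[CH2:4]=[C:1](/[CH:2]=[CH:9]/C)C(F)(F)F` and carbon dioxide `O=[C:7]=[O:6]`. Comparing the two sides, the ring bonds C4-C7 and C9-O6 break. C4-C1 rises to a double bond, C2-C9 rises to a double bond and O6-C7 rises to a double bond, while C1-C2 drops to a single bond.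

The step drawn here, read from left to right, is a retro-hetero-Diels-Alder loss of carbon dioxide from a 3,6-dihydro-2-pyranone to a diene.

From the structures alone, six electrons should shift around the ring in a single event. The forecaster reasoned that the departing diene and carbon dioxide would be stable fragments, and it concluded that no intermediate would lie on the way. The forecaster thought that the two breaking bonds would differ. Stretching C9-O6 should build partial positive character at C9, and the methyl group and the emerging conjugation should stabilize it. The forecaster pictured O6 as part of a carboxylate-like fragment that would gladly take up electron density. Breaking C4-C7 was expected to demand more, and the trifluoromethyl group on C1 should pull density away from that end of the ring. The forecaster concluded that C9-O6 would run ahead of C4-C7 within one continuous event. The forecaster reasoned that both ring bonds would have to lengthen before the delocalization of six electrons could compensate, and it based its estimate of the barrier on that. The forecaster assumed that reactant and products would be of comparable electronic energy, and it concluded that the transition state would sit roughly midway.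

Now to the calculation. Barriers are counted from the minimum at the reactant end of the path; unless something else is named they are given in electronic energy, in the gas phase, at B3LYP-D3(BJ)/def2-SVP. Throughout, by bond order is meant the Wiberg bond order in the IAO basis, by charge the IAO charge.

What there is to watch along the path is the pair of breaking ring bonds, C4-C7 and C9-O6. Take them on the way up: at 25% of the stretch of the path in which the bonds change the electronic energy at B3LYP-D3(BJ)/def2-SVP in the gas phase is 28.4 kcal/mol above the minimum at the reactant end of the path, with C4-C7 at 1.56 Å (bond order 0.89), C9-O6 at 1.89 Å (0.65).

How high does the path go? The top comes out as a 38.8 kcal/mol barrier in electronic energy above the minimum at the reactant end of the path at B3LYP-D3(BJ)/def2-SVP in the gas phase. Right beside it stands a 45.0 kcal/mol barrier in electronic energy above the minimum at the reactant end of the path at ωB97M-V/def2-TZVP//B3LYP-D3(BJ)/def2-SVP in the gas phase. The blind forecast of 35.0 kcal/mol for the barrier in electronic energy above the minimum at the reactant end of the path at B3LYP-D3(BJ)/def2-SVP in the gas phase was 3.8 kcal/mol too low.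

Where on the path is that top? The transition state lies at 55% of the stretch of the path in which the bonds change. The blind forecast that the transition state would be central holds: judged by how far the bond changes have come, the transition state is central.

Do the two ring bonds change together or one after the other? As for their sequence, the forecast that C9-O6 would change before C4-C7 along the path holds: along the path C9-O6 changes before C4-C7. C9-O6 reaches half of its change at 42% of the stretch of the path in which the bonds change, and C4-C7 reaches half of its change at 62% of that stretch. C9-O6 is further along than C4-C7 at the transition state.

Now the overall shape of the path. The blind forecast that the path would run in one stage holds: the path runs in one stage.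

What is left to look at is the far side of the barrier, and there the same pair of ring bonds tells the story again. Beyond the top, at 100% of the stretch of the path in which the bonds change the electronic energy at B3LYP-D3(BJ)/def2-SVP in the gas phase is 19.9 kcal/mol above the minimum at the reactant end of the path, with C4-C7 at 2.38 Å (bond order 0.08), C9-O6 at 2.46 Å (0.02). At 100% of that stretch the path is not yet at its end: the energy there lies 19.3 kcal/mol above the minimum at the product end of the path. The whole step comes with a 0.6 kcal/mol reaction energy in electronic energy between the minima at the two ends of the path at B3LYP-D3(BJ)/def2-SVP in the gas phase.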